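Let us start with what we have on the board: `CCC[C:3](=[O:4])[CH:7]=[C:8]=[O:5].C[C:9]#[CH:1]>>CCC[c:3]1[o:4][c:9](C)[cH:1][c:8](=[O:5])[cH:7]1`. C3 carries the propyl group and the carbonyl oxygen O4. C7 bears one hydrogen and joins C3 to the ketene carbon C8, which holds O5. On the other partner, C9 carries the methyl group and C1 carries a hydrogen. Two bonds form, O4-C9 and C8-C1, and they close a ring of six atoms.

As drawn, from left to right, this step is a [4+2] cycloaddition of an alpha-oxoketene with an alkyne to a 4H-pyran-4-one.

How high should the barrier be? The forecaster reasoned that an electron-poor cumulated ketene would be a very reactive partner. It reasoned that propyne would be a sluggish partner with no activating group. It expected the ketene to hold the barrier down and the alkyne to hold it up. And how far down should the step lead? The forecaster reasoned that a triple bond and a carbonyl pi bond would be traded for two new bonds. It expected relief of the cumulene and conjugation across the whole pyranone ring to take the step further downhill than a typical alkene cycloaddition.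

Now we need a convention for the energies: barriers are counted from the separated molecules; unless something else is named they are given in electronic energy, in the gas phase, at ωB97M-V/def2-TZVP//B3LYP-D3(BJ)/def2-SVP. For the saddle point, the calculation finds a 19.7 kcal/mol barrier in electronic energy above the separated molecules at ωB97M-V/def2-TZVP//B3LYP-D3(BJ)/def2-SVP in the gas phase. On the height of this saddle point, the blind forecast of 22.0 kcal/mol for the barrier in electronic energy above the separated molecules at ωB97M-V/def2-TZVP//B3LYP-D3(BJ)/def2-SVP in the gas phase was 2.3 kcal/mol too high.

Let us walk along the kinds of energy. The first stop is a 21.1 kcal/mol barrier in electronic energy with zero-point energy above the separated molecules at ωB97M-V/def2-TZVP//B3LYP-D3(BJ)/def2-SVP in the gas phase. The enthalpy of activation is the difference in heat content between the saddle point and the starting molecules at constant pressure, vibrational and thermal energy included. For that quantity we write down a 20.4 kcal/mol barrier in enthalpy above the separated molecules at ωB97M-V/def2-TZVP//B3LYP-D3(BJ)/def2-SVP in the gas phase. The free energy enters with a 32.5 kcal/mol barrier in free energy (harmonic, 1 atm) above the separated molecules at ωB97M-V/def2-TZVP//B3LYP-D3(BJ)/def2-SVP in the gas phase. Grimme's treatment of the low modes gives a 33.1 kcal/mol barrier in free energy (low modes after Grimme, 1 atm) above the separated molecules at ωB97M-V/def2-TZVP//B3LYP-D3(BJ)/def2-SVP in the gas phase. A change of standard state brings us to a 31.2 kcal/mol barrier in free energy (low modes after Grimme, 1 M) above the separated molecules at ωB97M-V/def2-TZVP//B3LYP-D3(BJ)/def2-SVP in the gas phase.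

Everything so far starts from the separated molecules. Moving the starting point of the count brings us to a 24.4 kcal/mol barrier in electronic energy above the complex of the two partners at ωB97M-V/def2-TZVP//B3LYP-D3(BJ)/def2-SVP in the gas phase. With the low modes and standard state of our last stop, we write a 26.0 kcal/mol barrier in free energy (low modes after Grimme, 1 M) above the complex of the two partners at ωB97M-V/def2-TZVP//B3LYP-D3(BJ)/def2-SVP in the gas phase. Counted from the complex of the two partners the barrier in electronic energy at B3LYP-D3(BJ)/def2-SVP in the gas phase is 6.3 kcal/mol higher than counted from the separated molecules. Keep basis-set superposition in mind: with a double-zeta basis, partners that sit close use each other's basis functions, so the complex and the saddle point both come out a few kcal/mol too low relative to the separated molecules.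

Where does the step lead? The path ends at a reaction energy of -53.5 kcal/mol in electronic energy between the minima at the two ends of the path at ωB97M-V/def2-TZVP//B3LYP-D3(BJ)/def2-SVP in the gas phase. The geometry level alone has a reaction energy of -57.3 kcal/mol in electronic energy between the minima at the two ends of the path at B3LYP-D3(BJ)/def2-SVP in the gas phase. The separated molecules give a reaction energy of -59.1 kcal/mol in electronic energy between the separate, relaxed molecules of the two sides at ωB97M-V/def2-TZVP//B3LYP-D3(BJ)/def2-SVP in the gas phase. The blind forecast of -46.0 kcal/mol for the reaction energy in electronic energy between the separate, relaxed molecules of the two sides at ωB97M-V/def2-TZVP//B3LYP-D3(BJ)/def2-SVP in the gas phase was 13.1 kcal/mol too high.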